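Both reactions use the same alkyne, `C#Cc1c(F)c(F)c(F)c(F)c1F`, and both join it to a three-atom chain of carbon, nitrogen and carbon. In the hydrogen member the change is drawn as `[CH:2]#[N+:9][CH2-:3].Fc1c(F)c(F)c([C:5]#[CH:7])c(F)c1F>>Fc1c(F)c(F)c([C:5]2=[CH:7][CH2:3][N:9]=[CH:2]2)c(F)c1F`. C2, at one end of the chain, bonds to C5, the alkyne carbon that bears the pentafluorophenyl ring; C3, the methylene end, bonds to C7, the terminal alkyne carbon. N9 stands between C2 and C3 and takes no new bond. C5-C7 is drawn triple in the alkyne and double in the product, and C2-N9 likewise goes from triple to double.

The one alteration lies on C2, where a phenyl group replaces hydrogen in `[CH2-:3][N+:9]#[C:2]c1ccccc1`, and the product becomes `Fc1c(F)c(F)c([C:5]2=[CH:7][CH2:3][N:9]=[C:2]2c2ccccc2)c(F)c1F`. The group sits directly on an atom that gains a bond, while C3, at the other end of the chain, carries the same two hydrogens in both members. What does this group do to the barrier? How far has each new bond come at the transition state, and how evenly do the two change? Where does the step end?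

For the energies, the level is ωB97M-V/def2-TZVP//B3LYP-D3(BJ)/def2-SVP in the gas phase and the energies are given in electronic energy, unless something else is named; a barrier is counted from the separated molecules. Going from the hydrogen member to the phenyl member lowers the barrier in electronic energy above the separated molecules at ωB97M-V/def2-TZVP//B3LYP-D3(BJ)/def2-SVP in the gas phase by 2.6 kcal/mol, from 6.7 kcal/mol to 4.1 kcal/mol.

Turning to the transition states, bond orders are Wiberg bond orders in the IAO basis, at B3LYP-D3(BJ)/def2-SVP. The transition state is early in both members. The phenyl group stands on C2, and the question of progress opens with the bond at that carbon: how far has C2-C5 travelled? The share of its change in bond order that C2-C5 has made at the transition state of the hydrogen member, 17%, is larger than that at the transition state of the phenyl member, 11%. At the other end of the chain, C3-C7 enters the comparison along with the mean of the two forming bonds: the two members are about the same in the mean share of their change in bond order that the two forming bonds have made and the share of its change in bond order that C3-C7 has made, all at the transition state. How evenly do the two bonds change in each member? The synchronicity at the transition state of the phenyl member, 0.59, is smaller than that at the transition state of the hydrogen member, 0.85.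

The end of the step remains to be seen, from the separated molecules to the ring: the reaction energy in electronic energy between the separate, relaxed molecules of the two sides at ωB97M-V/def2-TZVP//B3LYP-D3(BJ)/def2-SVP in the gas phase for the hydrogen member, -96.6 kcal/mol, and that for the phenyl member, -97.2 kcal/mol, are about the same. The geometry optimisations carry barriers of their own: the barrier in electronic energy above the separated molecules at B3LYP-D3(BJ)/def2-SVP in the gas phase for the hydrogen member, 4.2 kcal/mol, is higher than that for the phenyl member, -2.1 kcal/mol.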